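As drawn in `O=C(c1ccc([C:3]#[N+:4][S-:7])cc1)C(F)(F)F.C[CH:2]=[CH2:9]>>C[C@H:2]1[C:3](c2ccc(C(=O)C(F)(F)F)cc2)=[N:4][S:7][CH2:9]1`, a benzene ring stands on the reacting carbon C3 of one molecule and a methyl group on the reacting carbon C2 of the other. The step drawn here, read from left to right, is a 1,3-dipolar cycloaddition of a nitrile sulfide to an alkene. The nitrile sulfide `O=C(c1ccc([C:3]#[N+:4][S-:7])cc1)C(F)(F)F` holds its reacting atoms in a chain of three: C3, N4 and S7. C3 carries no hydrogen, and its one substituent is the benzene ring. N4 bears the formal positive charge and S7, at the end of the chain, the formal negative charge. Para to C3 on the benzene ring stands a trifluoroacetyl group, a ketone carbonyl whose carbon is joined to the ring and to a trifluoromethyl group. That group has no bond among those that change. The alkene `[CH2:9]=[CH:2]C` is propene, and its two reacting atoms differ: C2 bears the methyl group and one hydrogen, while C9 is a methylene end with two hydrogens.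

Two bonds form. C3-C2 joins the carbon of the nitrile sulfide to the methyl-bearing alkene carbon, and S7-C9 joins the sulfur to the methylene end. In the same step, C3-N4 drops from a triple to a double bond, and C2-C9 drops to a single bond. The product `C[C@@H:2]1[CH2:9][S:7][N:4]=[C:3]1c1ccc(C(=O)C(F)(F)F)cc1` has a new five-membered ring made up of C2, C3, N4, S7 and C9, and it carries neither of the formal charges. C2 is now a stereocentre bearing its methyl group and one hydrogen, drawn as a single configuration. C3 is an imine carbon that bears the benzene ring.

In this class two molecules meet at the saddle point; level, geometries and harmonic frequencies: B3LYP-D3(BJ)/def2-SVP; ideal gases, 298.15 K, 1 atm each; barriers count from the separated molecules. Added here are the changes in zero-point energy and thermal enthalpy and the entropy term, which is minus the temperature times the change in entropy. In electronic energy 5.7 kcal/mol, in free energy 19.1 kcal/mol: this reaction's correction comes to +13.4 kcal/mol. By itself the entropy term is +12.9 kcal/mol: two molecules that moved freely are one unit at the saddle point, and that motion is now vibration. Over 491 counted reactions of the class: a median of +13.3 kcal/mol, +12.2 kcal/mol to +14.8 kcal/mol for four in five; here it lies inside that range. A margin of 1.5 kcal/mol around the electronic barrier plus 13.3 kcal/mol took in at least four in five of these reactions: keep it for a further reaction. This reaction's own sum, 19.0 kcal/mol, misses the computed 19.1 kcal/mol by 0.1 kcal/mol: inside the margin.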